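A: Take the reaction `CN(C)[C:2](=[CH2:1])[O:6][CH2:3]/[CH:5]=[CH:9]/CO>>CN(C)[C:2]([CH2:1][C@@H:9](CO)[CH:5]=[CH2:3])=[O:6]`. C1-C9 has to form and O6-C3 has to break, and those are the two bonds made and lost outright.

B: What becomes of the atoms between those two bonds?

A: Walk along the reactant, `[CH2:1]=[C:2]([O:6][CH2:3]/[CH:5]=[CH:9]/CO)N(C)C`. C1 is a methylene end, doubly bonded to C2. C2 carries the dimethylamino group and O6. O6 is joined to C3, a methylene carbon, and C3 is joined to C5. C5 is doubly bonded to C9, and C9 bears the hydroxymethyl group.

B: So that is a chain of six atoms: C1, C2, O6, C3, C5, C9. Its two ends are C1 and C9.

A: Yes, and those two ends join while O6 and C3 separate. C2-O6 rises to a double bond, and C3-C5 rises to a double bond. C1-C2 drops to a single bond, and C5-C9 drops to a single bond.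

B: What does that leave on C2?

A: The product is `[CH2:3]=[CH:5][C@H:9](CO)[CH2:1][C:2](=[O:6])N(C)C`. C2 is now a carbonyl carbon, with O6 as its oxygen. The dimethylamino group stays on C2, so the product is an amide. C1 is a methylene carbon linking C2 to C9.

B: And where does the hydroxymethyl group end up?

A: It stays on C9, which now carries C1, C5, that group and a hydrogen, and is a stereocentre as drawn. C5 and C3 form a vinyl group on C9, with C3 as its methylene end.

B: What shape do the reacting atoms take on the way?

A: At the saddle point they form a ring of six atoms, a chair.

B: No structure was relaxed in a solvent: each number there rests on single points at the gas-phase geometries and is set against the gas phase; energies are electronic, at B3LYP-D3(BJ)/def2-SVP, the barrier counted from the minimum at the reactant end of the path; 0.5 kcal/mol or less counts as about the same.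

A: The calculation gives this step a barrier of 19.7 kcal/mol in the gas phase.

B: The conductor-like model lowers the barrier by 1.7 kcal/mol in acetonitrile and lowers it by 1.0 kcal/mol in toluene.

A: SMD lowers the barrier by 1.4 kcal/mol in acetonitrile and lowers it by 0.6 kcal/mol in toluene.

B: For each solvent the two continuum models, the conductor-like one and SMD, give barriers within 0.5 kcal/mol of each other.

A: Charges are IAO charges.

B: The labelled atoms are C1, C2, O6, C3, C5 and C9, the six atoms of the chain, and the bonds that change at them are C1-C9, O6-C3, C2-O6, C3-C5, C1-C2 and C5-C9.

A: At the transition state the labelled atoms bear 0.17 e more charge, signs aside, than at the reactant end of the path.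

B: Of every 100 steps computed alike whose labelled atoms bear over 0.10 e more charge, signs aside, at the transition state, acetonitrile in the conductor-like model lowers the barrier in 71, leaves it about the same in 20 and raises it in 9: this step is one of the 71 with the lower barrier; in SMD acetonitrile lowers this step's barrier.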